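What sits on the reacting atoms? In `C[C:2]1=[CH:3]CCCC1=O` the double bond joins C2 and C3. C2 carries the methyl group and stands next to the carbonyl carbon of the six-membered ring, whereas C3 carries one hydrogen and a ring methylene. In `[CH:5]#[N+:4][S-:8]` the chain runs from C5, which carries a hydrogen, through N4 to S8, and C5 and S8 are the two ends that can bond. What has to be known next is which end goes to which alkene carbon. Path 2 is `[CH:5]#[N+:4][S-:8].C[C:2]1=[CH:3]CCCC1=O>>C[C@@:2]12C(=O)CCC[C@@H:3]1[CH:5]=[N:4][S:8]2`: C5-C3 forms and S8-C2 forms. Path 1 is `[CH:5]#[N+:4][S-:8].C[C:2]1=[CH:3]CCCC1=O>>C[C@@:2]12C(=O)CCC[C@@H:3]1[S:8][N:4]=[CH:5]2`: C5-C2 forms and S8-C3 forms. Either way a five-membered ring closes onto the six-membered one, holding sulfur, nitrogen and three carbons.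

What should one expect from the drawings alone? The forecaster reasoned that the frontier density of the enone would be largest at C3 for bonding to the dipole carbon. It reasoned, mistakenly, that soft sulfur would be better matched with C2; sulfur is the nucleophilic end of a nitrile sulfide, and its usual match is the enone's soft, electrophilic β carbon, C3. The forecaster argued that a forming bond from C5 to C2 would be short and would press the methyl group against C5. It thought that a bond from S8 to C2 would be longer and softer. The forecaster judged that the orbital and the methyl arguments would reinforce each other. The forecaster expected that path 2 would have the lower barrier by a clear margin.

A convention comes ahead of any height: unless something else is named, an energy here is an electronic energy at ωB97M-V/def2-TZVP on geometries from B3LYP-D3(BJ)/def2-SVP in the gas phase, and a barrier is counted from the separated molecules. The blind forecast that path 2 would have the lower barrier does not hold: the barrier in electronic energy above the separated molecules at ωB97M-V/def2-TZVP//B3LYP-D3(BJ)/def2-SVP in the gas phase on path 1, 6.2 kcal/mol, is lower than that on path 2, 8.4 kcal/mol. On the size of the separation, the blind forecast of 2.5 kcal/mol for the gap by which path 2 would lie below the other, both barriers taken in electronic energy above the separated molecules at ωB97M-V/def2-TZVP//B3LYP-D3(BJ)/def2-SVP in the gas phase, came out 4.7 kcal/mol too large.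

How far have the forming bonds come at each saddle point? Bond orders are Wiberg bond orders in the IAO basis, at B3LYP-D3(BJ)/def2-SVP. Take the path that puts S8 on C2: C5-C3 has made 29% of its change in bond order at the transition state of path 2, and S8-C2 has made 17% of its change in bond order. The other path puts S8 on C3: C5-C2 has made 27% of its change in bond order at the transition state of path 1, and S8-C3 has made 31% of its change in bond order. Does either bond of that pair stand out? S8-C3 and C5-C2 are about equally far along at the transition state of path 1. And where do the saddle points stand along their paths? The transition state is early in both paths.

Which path does the calculation favour, and by what margin? Path 1 is favoured over path 2, of the paths computed. In figures, the barrier in electronic energy above the separated molecules at ωB97M-V/def2-TZVP//B3LYP-D3(BJ)/def2-SVP in the gas phase of path 1 lies 2.2 kcal/mol below that of path 2.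

What sets the two saddle points apart? Average progress is the place to start: the mean share of their change in bond order that the two forming bonds have made at the transition state of path 2, 23%, is smaller than that at the transition state of path 1, 29%. How evenly do the two new bonds share that progress? The synchronicity at the transition state of path 1, 0.95, is larger than that at the transition state of path 2, 0.75. Do the products themselves separate the paths? The reaction energy in electronic energy between the separate, relaxed molecules of the two sides at ωB97M-V/def2-TZVP//B3LYP-D3(BJ)/def2-SVP in the gas phase on path 2, -48.0 kcal/mol, and that on path 1, -47.4 kcal/mol, are about the same. One last question concerns the level used for the geometries, and what it says of the two barriers. The barrier in electronic energy above the separated molecules at B3LYP-D3(BJ)/def2-SVP in the gas phase on path 2, 2.6 kcal/mol, and that on path 1, 2.1 kcal/mol, are about the same.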